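What sits on the reacting atoms of `C[N+:4](=[CH2:7])[CH2-:8].COC(=O)O[CH:6]=[C:2](C)C>>COC(=O)O[C@@H:6]1[CH2:7][N:4](C)[CH2:8][C:2]1(C)C`? N4 bears a methyl group and lies between the two methylene ends, C7 and C8. C6 carries one hydrogen and the methoxycarbonyloxy group through its oxygen, and C2 carries two methyl groups. The step drawn here, read from left to right, is a 1,3-dipolar cycloaddition of an azomethine ylide to an alkene. Two bonds form, C7-C6 and C8-C2, and the product holds a five-membered ring with N4 in it.

How high should the barrier be? The forecaster reasoned that an ylide with only a methyl on nitrogen would be a high-lying, electron-rich component. Its preferred partners should be electron-poor alkenes. The oxygen on C6 and the two methyl groups on C2 were expected to make this alkene electron-rich. That mismatch should raise the barrier, and the forecaster argued that forming C8-C2 at a carbon turning quaternary would add further cost. And the reaction energy? Two new carbon-carbon single bonds should replace one pi bond and the charge-separated ylide system. The forecaster reasoned that a high-energy ylide should make the ring formation strongly exothermic, and that the quaternary C2 should take some of that back.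

What has to be fixed before any number means anything? One saddle point can be quoted in several ways. The level is ωB97M-V/def2-TZVP//B3LYP-D3(BJ)/def2-SVP in the gas phase, the energies are given in electronic energy and a barrier is counted from the separated molecules, unless something else is named. The calculation gives a barrier of 1.7 kcal/mol in electronic energy above the separated molecules at ωB97M-V/def2-TZVP//B3LYP-D3(BJ)/def2-SVP in the gas phase. The blind forecast of 14.0 kcal/mol for the barrier in electronic energy above the separated molecules at ωB97M-V/def2-TZVP//B3LYP-D3(BJ)/def2-SVP in the gas phase was 12.3 kcal/mol too high. What if the path is counted from its own starting minimum? Then the step faces a barrier of 7.8 kcal/mol in electronic energy above the complex of the two partners at ωB97M-V/def2-TZVP//B3LYP-D3(BJ)/def2-SVP in the gas phase.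

Does zero-point motion matter? The step carries a barrier of 3.6 kcal/mol in electronic energy with zero-point energy above the separated molecules at ωB97M-V/def2-TZVP//B3LYP-D3(BJ)/def2-SVP in the gas phase. Thermal terms come next, and the saddle point has a barrier of 2.8 kcal/mol in enthalpy above the separated molecules at ωB97M-V/def2-TZVP//B3LYP-D3(BJ)/def2-SVP in the gas phase. What does a full thermal treatment say? The harmonic vibrations yield a barrier of 17.2 kcal/mol in free energy (harmonic, 1 atm) above the separated molecules at ωB97M-V/def2-TZVP//B3LYP-D3(BJ)/def2-SVP in the gas phase. How much rests on the soft vibrations? In the treatment after Grimme, each vibration's entropy lies between that of a harmonic oscillator and that of a free rotor, the softer the vibration the closer to the rotor, while zero-point energy and enthalpy stay harmonic. That treatment brings a barrier of 17.4 kcal/mol in free energy (low modes after Grimme, 1 atm) above the separated molecules at ωB97M-V/def2-TZVP//B3LYP-D3(BJ)/def2-SVP in the gas phase. The standard state is still open. The harmonic treatment then yields a barrier of 15.3 kcal/mol in free energy (harmonic, 1 M) above the separated molecules at ωB97M-V/def2-TZVP//B3LYP-D3(BJ)/def2-SVP in the gas phase. The treatment after Grimme yields a barrier of 15.5 kcal/mol in free energy (low modes after Grimme, 1 M) above the separated molecules at ωB97M-V/def2-TZVP//B3LYP-D3(BJ)/def2-SVP in the gas phase.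

Where does the step lead? The step shows a reaction energy that comes to -59.4 kcal/mol in electronic energy between the minima at the two ends of the path at B3LYP-D3(BJ)/def2-SVP in the gas phase. The path yields a reaction energy that comes to -67.4 kcal/mol in electronic energy between the minima at the two ends of the path at ωB97M-V/def2-TZVP//B3LYP-D3(BJ)/def2-SVP in the gas phase. The calculation finds a reaction energy that comes to -74.1 kcal/mol in electronic energy between the separate, relaxed molecules of the two sides at ωB97M-V/def2-TZVP//B3LYP-D3(BJ)/def2-SVP in the gas phase. The blind forecast of -52.0 kcal/mol for the reaction energy in electronic energy between the separate, relaxed molecules of the two sides at ωB97M-V/def2-TZVP//B3LYP-D3(BJ)/def2-SVP in the gas phase was 22.1 kcal/mol too high.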